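Start with what sits at the two ends of the chain in `C[Si](C)(C)[C:3](/[CH:6]=[CH:9]\[CH:5]=[CH:1]\C)=[C:4]=O>>C[Si](C)(C)[C:3]1=[CH:6][CH:9]=[CH:5][C@H:1](C)[C:4]1=O`: at one end C3 carries a trimethylsilyl group, and at the other C1 carries a methyl group and one hydrogen. The step drawn here, read from left to right, is a six-electron ring closure of a dienylketene to a cyclohexa-2,4-dienone.

What is the reactant, then? You have an open chain of six carbons, running C4, C3, C6, C9, C5, C1, with the methyl group on C1. C4 is the ketene carbon: it has a double bond to oxygen and a double bond to C3, and it bears nothing else. C3 has the silicon of the trimethylsilyl group, and its remaining bond runs to C6. C6 and C9 are joined by a double bond, each with one hydrogen, and C3 and C5 stand cis across it. C9 is joined to C5 by a single bond. C5 and C1 are joined by a second double bond, each with one hydrogen, and C9 and the methyl group stand trans across it.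

Which bonds change? C4-C1 is the new bond, and no bond breaks. C4-C3 drops to a single bond, C6-C9 drops to a single bond, and C5-C1 drops to a single bond. C3-C6 rises to a double bond, and C9-C5 rises to a double bond.

What is new in the product? You now have a six-membered carbon ring, closed by C4-C1. C4 is a ring ketone carbon, and C1 is a stereocentre bearing its methyl group and its hydrogen. C3 keeps the trimethylsilyl group.

The geometries come from B3LYP-D3(BJ)/def2-SVP; the barriers, electronic energies in the gas phase, count from the reactant at its lowest located minimum. From M06-2X/def2-TZVP to ωB97M-V/def2-TZVP this step's barrier goes from 16.0 kcal/mol to 15.3 kcal/mol: by -0.7 kcal/mol. Eight of ten of the 83 steps of its class computed alike show a move between -1.1 kcal/mol and -0.4 kcal/mol, with a median of -0.7 kcal/mol: this step lies inside that span. Add the class's median to a barrier at M06-2X/def2-TZVP: in eight of ten or more of these steps the sum lay within 0.4 kcal/mol of the barrier at ωB97M-V/def2-TZVP; on a next step of the class allow for as much. On this step itself 16.0 kcal/mol with the median added gives 15.3 kcal/mol, 0.0 kcal/mol from the 15.3 kcal/mol at ωB97M-V/def2-TZVP: within that allowance; taken as it is, the barrier at M06-2X/def2-TZVP misses that at ωB97M-V/def2-TZVP by 0.7 kcal/mol; this step is itself among the 83 steps counted.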